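`CO[C:9]([O:6][C@@H:7](c1ccc(F)cc1)[CH:1]=[CH2:3])=[CH2:5]`

Start with what sits on the reacting atoms. C7 carries a para-fluorophenyl group, a hydrogen, the ether oxygen O6 and the vinyl carbon C1, and C1 is double-bonded to the methylene end C3. On the far side of O6, C9 carries a methoxy group and is double-bonded to a second methylene end, C5. The reaction as drawn is `CO[C:9]([O:6][C@@H:7](c1ccc(F)cc1)[CH:1]=[CH2:3])=[CH2:5]>>CO[C:9](=[O:6])[CH2:5][CH2:3]/[CH:1]=[CH:7]\c1ccc(F)cc1`.

As drawn, from left to right, this step is a Claisen-type [3,3]-sigmatropic rearrangement of an allyl vinyl or allyl aryl ether, sulfide or amine.

The two methylene ends C5 and C3 join in the new bond C5-C3, and O6-C7 breaks. C9-O6 rises to a double bond, as does C7-C1, while C5-C9 and C1-C3 each drop to a single bond. The ester group and the aryl-bearing alkene of the product are both visible in the drawing. The reacting atoms form a ring of six atoms, and in the calculation the transition state is a chair.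

How high is the climb to that saddle point? How much does the answer depend on the kind of energy quoted, and on where the count starts?

Before any number, the convention: unless something else is named, an energy here is an electronic energy at ωB97M-V/def2-TZVP on geometries from B3LYP-D3(BJ)/def2-SVP in the gas phase, and a barrier is counted from the reactant at its lowest located minimum. On that footing the step has a barrier of 26.4 kcal/mol in electronic energy above the reactant at its lowest located minimum at ωB97M-V/def2-TZVP//B3LYP-D3(BJ)/def2-SVP in the gas phase.

Zero-point energy is the next thing to bring in. The saddle point then carries a barrier of 25.2 kcal/mol in electronic energy with zero-point energy above the reactant at its lowest located minimum at ωB97M-V/def2-TZVP//B3LYP-D3(BJ)/def2-SVP in the gas phase. Seen at the geometry level, going from electronic energy to electronic energy with zero-point energy at B3LYP-D3(BJ)/def2-SVP in the gas phase lowers the barrier, counted from the reactant at its lowest located minimum, by 1.2 kcal/mol.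

Enthalpy is the next kind of energy. The enthalpy of activation is the enthalpy of the transition state minus that of the reactant. For this step the calculation arrives at a barrier of 25.0 kcal/mol in enthalpy above the reactant at its lowest located minimum at ωB97M-V/def2-TZVP//B3LYP-D3(BJ)/def2-SVP in the gas phase. Again at the geometry level, going from electronic energy to enthalpy at B3LYP-D3(BJ)/def2-SVP in the gas phase lowers the barrier, counted from the reactant at its lowest located minimum, by 1.4 kcal/mol.

Free energy comes after that, and the step now has a barrier of 26.2 kcal/mol in free energy (harmonic, 1 atm) above the reactant at its lowest located minimum at ωB97M-V/def2-TZVP//B3LYP-D3(BJ)/def2-SVP in the gas phase. At the geometry level, going from electronic energy to free energy (harmonic, 1 atm) at B3LYP-D3(BJ)/def2-SVP in the gas phase moves the barrier, counted from the reactant at its lowest located minimum, by 0.2 kcal/mol, which counts as about the same.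

What about the treatment of the low modes? Here the step carries a barrier of 25.8 kcal/mol in free energy (low modes after Grimme, 1 atm) above the reactant at its lowest located minimum at ωB97M-V/def2-TZVP//B3LYP-D3(BJ)/def2-SVP in the gas phase. At the geometry level, going from electronic energy to free energy (low modes after Grimme, 1 atm) at B3LYP-D3(BJ)/def2-SVP in the gas phase moves the barrier, counted from the reactant at its lowest located minimum, by 0.6 kcal/mol, which counts as about the same.

The standard state remains. The harmonic treatment now gives a barrier of 26.2 kcal/mol in free energy (harmonic, 1 M) above the reactant at its lowest located minimum at ωB97M-V/def2-TZVP//B3LYP-D3(BJ)/def2-SVP in the gas phase. The Grimme treatment gives a barrier of 25.8 kcal/mol in free energy (low modes after Grimme, 1 M) above the reactant at its lowest located minimum at ωB97M-V/def2-TZVP//B3LYP-D3(BJ)/def2-SVP in the gas phase.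

Where does the count start? The minimum at the reactant end of the path is a starting point of its own. Counted from there, the step has a barrier of 17.0 kcal/mol in electronic energy above the minimum at the reactant end of the path at ωB97M-V/def2-TZVP//B3LYP-D3(BJ)/def2-SVP in the gas phase.

Where does the step lead? The path ends with a reaction energy of -45.2 kcal/mol in electronic energy between the minima at the two ends of the path at ωB97M-V/def2-TZVP//B3LYP-D3(BJ)/def2-SVP in the gas phase. The geometry level gives a reaction energy of -45.7 kcal/mol in electronic energy between the minima at the two ends of the path at B3LYP-D3(BJ)/def2-SVP in the gas phase.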